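Reaction `Clc1cccc([N+:4]([BH3-:3])=[CH2:6])c1>>Clc1cccc([N:4]([BH2:3])[CH3:6])c1` has one bond to make, H3-C6, and one bond to break, B3-H3. The step drawn here, read from left to right, is a hydride shift from boron to carbon in the Lewis adduct of a borane and an imine. The step starts from the Lewis adduct of the borane and the imine, and the B-N bond stays; the saddle point and the path are computed here for that adduct alone, in the gas phase. The reactant carries a benzene ring with N4 on one ring carbon and a chlorine atom meta to it. N4 has three neighbours: that ring carbon, B3 and C6. It is joined to C6 by a double bond and to B3 by a single bond, and it bears a formal positive charge. B3 bears the formal negative charge and holds three hydrogens, of which H3 is one. C6 is a methylene end with two hydrogens. B3 and C6 are both bonded to N4 and have no bond to each other. H3 passes from B3 to C6. C6-N4 drops to a single bond, and C6 ends as a methyl group on N4. In the product N4 has three single bonds, B3 holds two hydrogens, and neither atom bears a formal charge. The zero of every barrier is the reactant at its lowest located minimum; a solvent model enters by single points alone, on the geometries optimised in the gas phase; the barriers told here are electronic energies, all at B3LYP-D3(BJ)/def2-SVP. This step's barrier is 26.2 kcal/mol in the gas phase and 29.2 kcal/mol in a conductor-like polarizable continuum model of acetonitrile, and the shift is +3.0 kcal/mol. Among the steps counted for the class, 108 in all, the shift of the barrier has +2.7 kcal/mol as its median and +1.9 kcal/mol to +3.3 kcal/mol as the span of eight in ten; this step, itself counted, lies within that span. With a further step of the class in view, add 2.7 kcal/mol to the value in the gas phase, and the result estimates that step's barrier in the conductor-like model of acetonitrile; the margin on that is 0.8 kcal/mol, the span's greatest distance from the median; that margin is on the change of medium alone. With this step's own numbers the rule reads 26.2 kcal/mol plus 2.7 kcal/mol, or 28.9 kcal/mol; the barrier computed in the conductor-like model of acetonitrile is 29.2 kcal/mol, and that leaves 0.3 kcal/mol, inside the margin; with nothing added the gap would be 3.0 kcal/mol.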